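`COC(=O)[CH:7]=[N+:6]=[N-:5].COC[CH:3]=[S:4]`

The bonds to be made are C7-S4 and N5-C3, in `COC(=O)[CH:7]=[N+:6]=[N-:5].COC[CH:3]=[S:4]>>COC[C@@H:3]1[N:5]=[N:6][C@@H:7](C(=O)OC)[S:4]1`. As drawn, from left to right, this step is a 1,3-dipolar cycloaddition of a diazo compound to a thiocarbonyl group.

What are the two molecules? The diazo compound `COC(=O)[CH:7]=[N+:6]=[N-:5]` is a chain of C7, N6 and N5, with a formal plus charge on N6 and a formal minus charge on N5. C7 bears one hydrogen and a methyl ester group. The thiocarbonyl compound `COC[CH:3]=[S:4]` has a double bond between C3 and S4, and C3 bears one hydrogen and a methoxymethyl group.

What becomes of the double bonds at C7 and C3? C7-N6 drops to a single bond, and S4-C3 drops to a single bond. Neither pair of atoms comes apart, and the drawing has no bond broken outright.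

What ring does this make? The product `COC[C@@H:3]1[N:5]=[N:6][C@@H:7](C(=O)OC)[S:4]1` is a neutral ring of five atoms, running C3, N5, N6, C7, S4 and back to C3. The formal charges on N6 and N5 are gone. C3 and C7 are drawn as stereocentres, each with a defined configuration.

No structure was relaxed in a solvent model: each such model acts on the gas-phase geometries as they are; every barrier here is an electronic energy at B3LYP-D3(BJ)/def2-SVP; every barrier is taken from the separated molecules. In a conductor-like polarizable continuum model of acetonitrile this step's barrier is 3.9 kcal/mol; in the SMD (solvation model based on density) continuum model of acetonitrile it is 3.3 kcal/mol, a shift of -0.6 kcal/mol with the change of model. With 48 steps of this class counted, the barrier shifts by a median of -0.6 kcal/mol, in eight of ten steps by -0.9 kcal/mol to -0.1 kcal/mol; this step belongs to those counted and lies within that span. With a further step of the class in view, its barrier in the conductor-like model of acetonitrile less 0.6 kcal/mol stands for the one in the SMD model of acetonitrile, the margin being 0.5 kcal/mol, the farthest that the span runs from its median; the margin tells how well the one model's barrier can stand in for the other's, nothing on either model's accuracy; at 0.5 kcal/mol the margin is over half of the median's 0.6 kcal/mol: the rule says which way the barrier shifts rather than how far. Put to this step, the rule gives 3.9 kcal/mol less 0.6 kcal/mol, or 3.3 kcal/mol: to the tenth the barrier computed in the SMD model of acetonitrile; the barrier in the conductor-like model of acetonitrile, left as it is, lies 0.6 kcal/mol from the value computed in the SMD model of acetonitrile.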